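In `COC(=O)[CH:9]=[N+:6]=[N-:4]` the carbon C9 carries a methyl ester group and one hydrogen, and a double bond joins it to N6. N6 bears the positive formal charge. A second double bond runs from N6 to the terminal N4, which bears the negative formal charge. In `C/[CH:1]=[N:7]/C` the carbon C1 carries a methyl group and one hydrogen, the nitrogen N7 carries a methyl group, and a double bond joins C1 to N7, with the two methyl groups drawn trans across it. The two molecules combine to give `COC(=O)[C@@H:9]1[N:6]=[N:4][N:7](C)[C@H:1]1C`. The step drawn here, read from left to right, is a 1,3-dipolar cycloaddition of a diazo compound to an imine.

Which atoms of the two molecules meet? C9 meets C1, and the new bond C9-C1 forms. N4 meets N7, and the new bond N4-N7 forms. Two bonds form, and no bond breaks outright.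

What becomes of the double bonds? C9-N6 drops to a single bond. C1-N7 drops to a single bond. N6-N4 is drawn as a double bond on both sides of the arrow. The formal charges on N6 and N4 are gone in the drawn product.

What is new in the product? C9, N6, N4, N7 and C1 now make up a ring of five atoms, three nitrogens and two carbons. C9 keeps its ester group and its hydrogen, C1 keeps its methyl group and its hydrogen, and both are drawn as stereocentres. N7 keeps its methyl group and now has three single bonds.

What does the saddle point look like? There the reacting atoms form a ring of five atoms, and the ester carbonyl group is turned s-trans to the C9-N6 bond.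

On geometries from B3LYP-D3(BJ)/def2-SVP throughout: electronic energies in the gas phase, with barriers from the separated molecules. From B3LYP-D3(BJ)/def2-SVP to B3LYP-D3(BJ)/def2-TZVP this step's barrier goes from 20.4 kcal/mol to 23.7 kcal/mol: by +3.3 kcal/mol. In its class, 61 steps computed alike, the same change comes to +3.3 kcal/mol in the median and to between +2.3 kcal/mol and +4.9 kcal/mol in eight of ten: this step lies inside that span. A next step of this class computed alike: its barrier at B3LYP-D3(BJ)/def2-SVP plus the class's median, give or take 1.6 kcal/mol, is what to expect at B3LYP-D3(BJ)/def2-TZVP: it held in eight of ten or more of these steps. On this step itself 20.4 kcal/mol with the median added gives 23.7 kcal/mol, 0.0 kcal/mol from the 23.7 kcal/mol at B3LYP-D3(BJ)/def2-TZVP: within that allowance; taken as it is, the barrier at B3LYP-D3(BJ)/def2-SVP misses that at B3LYP-D3(BJ)/def2-TZVP by 3.3 kcal/mol; this step is itself among the 61 steps counted.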